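Look at the reaction as drawn, `[H]/N=[C:6]1/[C:3](=C)[C:9](=O)[CH2:1]1>>N=[C:6]=[CH2:1].C=[C:3]=[C:9]=O`, and begin with the groups on the reacting atoms. What sits on C6? An imine group, its nitrogen carrying one hydrogen. On C3 you find an exocyclic methylene group, on C9 a ketone oxygen, and C1 carries two hydrogens. Sorted by what happens to the bonds, this step stands with steps that start from one molecule, from two public data sets, recomputed alike, in which likewise two carbon-carbon bonds break and two carbon-carbon single bonds become double bonds. In the steps of one class the same bonds change and the same ones share an atom; the members have at most 10 non-hydrogen atoms. What is the reactant, then? It is one neutral molecule built on a four-membered ring of carbon atoms alone, in which C3 and C1 each link C6 to C9. Which ring bonds are lost? C1-C9 breaks and C6-C3 breaks, and you can see that these are opposite sides of the ring. What happens to the other two sides? C1-C6 rises to a double bond, and C9-C3 rises to a double bond. One molecule has become two open chains, each with cumulated double bonds. In `[CH2:1]=[C:6]=N`, C6 bears the nitrogen and C1 keeps its two hydrogens. In `C=[C:3]=[C:9]=O`, C3 bears the methylene group and C9 the oxygen.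

Gas phase, electronic energies, barriers from the minimum at the reactant end of the path; the geometries come from B3LYP-D3(BJ)/def2-SVP. From M06-2X/def2-TZVP to ωB97M-V/def2-TZVP this step's barrier goes from 67.7 kcal/mol to 70.5 kcal/mol: by +2.8 kcal/mol. Among the 67 steps of its class computed alike the median move is +2.1 kcal/mol; between -0.6 kcal/mol and +3.0 kcal/mol lie eight of ten: this step lies inside that span. A median move of +2.1 kcal/mol is less than the scatter around it: the allowance counts for more than the median; for a next step of this class computed alike, add the class's median to its barrier at M06-2X/def2-TZVP and allow 2.7 kcal/mol either way for the barrier at ωB97M-V/def2-TZVP: eight of ten or more of the counted steps lay inside. Left as it stands, this step's 67.7 kcal/mol at M06-2X/def2-TZVP lies 2.8 kcal/mol from its barrier at ωB97M-V/def2-TZVP; adding the median gives 69.8 kcal/mol and leaves 0.7 kcal/mol: within the allowance. This step is itself among the 67 steps counted.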